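Student: In `C#C[C@@H]1CN1C`, can a ring hydrogen simply hop from carbon to the nitrogen next to it?

Tutor: What does such a hop demand of the atoms involved? Start with the labelled drawing, `C#C[C@H]1[N:5](C)[CH2:1]1>>C#C[C@H]1[NH+:5](C)[CH-:1]1`. C1 is the ring methylene carbon, bonded directly to N5, which carries a methyl group. The other ring carbon holds the ethynyl group. H1 begins on C1 and ends on N5. Two bonds change: C1-H1 breaks and N5-H1 forms. The product `C#C[C@@H]1[CH-:1][NH+:5]1C` is drawn with a positive formal charge on nitrogen and a negative one on the neighbouring carbon. C1, N5 and H1 are the only reacting atoms, so the transition state is a ring of three atoms.

Does the hydrogen pause anywhere on the way? According to the calculation, the path runs in one stage.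

Where does H1 sit at the saddle point? The geometry, optimised at B3LYP-D3(BJ)/def2-SVP, shows N5-H1 at 1.15 Å and C1-H1 at 1.41 Å at the transition state. For reference, the hydrogen starts from a C1-H1 distance of 1.09 Å at the reactant end of the path and it ends at an N5-H1 distance of 1.02 Å at the product end of the path.

How much bonding does each contact still hold there? By bond order, the Wiberg bond order (IAO basis) of N5-H1 at the transition state, 0.54, is larger than that of C1-H1, 0.35. Averaged, this gives a mean progress of 62% over the two forming and breaking bonds (by Wiberg bond order) at the transition state.

Does the carbon already show the negative charge drawn in the product? The charge analysis starts from C1 carrying an IAO charge of -0.15 e at the reactant end of the path and arrives at C1 carrying an IAO charge of -0.36 e at the transition state.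

So where between the two ends does the saddle point lie? At this level the transition state is late.

Now your actual question: what does the hop cost, and where does it land? The energies are single points at B3LYP/def2-SVP in the gas phase, a model estimate. The calculation gives a barrier of 70.1 kcal/mol in electronic energy above the minimum at the reactant end of the path at B3LYP/def2-SVP//B3LYP-D3(BJ)/def2-SVP in the gas phase, and the step ends with a reaction energy of 52.8 kcal/mol in electronic energy between the minima at the two ends of the path at B3LYP/def2-SVP//B3LYP-D3(BJ)/def2-SVP in the gas phase.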